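`C/[CH:6]=[CH:8]/[CH:9]=[CH2:4].O=C[C:3](F)=[CH2:5]`

What is the barrier of this step, and how does the quoted number depend on the kind of energy, the level of theory and the medium?

On one partner a methyl group sits on C6, and C4 is a bare methylene end. On the other a fluorine and a formyl group both sit on C3, and C5 is a bare methylene end. The reaction as drawn is `C/[CH:6]=[CH:8]/[CH:9]=[CH2:4].O=C[C:3](F)=[CH2:5]>>C[C@@H:6]1[CH:8]=[CH:9][CH2:4][CH2:5][C@@:3]1(F)C=O`. As drawn, from left to right, this step is a Diels-Alder reaction. Two bonds form, C4-C5 and C6-C3, and the product holds a six-membered ring. C8-C6 drops to a single bond, C4-C9 drops to a single bond, C5-C3 drops to a single bond, and C9-C8 rises to a double bond. The transition state in question is exo, with the formyl group s-cis to the reacting C5-C3 double bond.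

The forecaster reasoned that the formyl group on C3 should draw electron density away and that the methyl group on C6 should push it in. It reasoned that this pairing should bring the barrier below that of an unactivated pair. The forecaster expected the fluorine on C3 to help little and to stand in the way at C6-C3. The forecaster reasoned that trading two pi bonds for two sigma bonds should release energy, and that the methyl group beside the new quaternary carbon should trim the gain.

Now to the calculation. The level is ωB97M-V/def2-TZVP//B3LYP-D3(BJ)/def2-SVP in the gas phase, the energies are given in electronic energy and a barrier is counted from the separated molecules, unless something else is named. The saddle point of this step presents a barrier of 17.7 kcal/mol at ωB97M-V/def2-TZVP//B3LYP-D3(BJ)/def2-SVP in the gas phase, in electronic energy, above the separated molecules. The blind forecast of 17.0 kcal/mol for the barrier in electronic energy above the separated molecules at ωB97M-V/def2-TZVP//B3LYP-D3(BJ)/def2-SVP in the gas phase lies 0.7 kcal/mol under the calculated value and counts as a hit.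

The kinds of energy come next. Zero-point energy enters with a barrier of 19.6 kcal/mol at ωB97M-V/def2-TZVP//B3LYP-D3(BJ)/def2-SVP in the gas phase, in electronic energy with zero-point energy, above the separated molecules. Enthalpy stands at a barrier of 18.8 kcal/mol at ωB97M-V/def2-TZVP//B3LYP-D3(BJ)/def2-SVP in the gas phase, in enthalpy, above the separated molecules. Free energy opens with a barrier of 32.4 kcal/mol at ωB97M-V/def2-TZVP//B3LYP-D3(BJ)/def2-SVP in the gas phase, in free energy (harmonic, 1 atm), above the separated molecules. The standard state of a free energy says at which pressure or concentration each molecule is taken, a gas at a fixed pressure or a dissolved species at a fixed concentration. With the other standard state, the calculation reaches a barrier of 30.5 kcal/mol at ωB97M-V/def2-TZVP//B3LYP-D3(BJ)/def2-SVP in the gas phase, in free energy (harmonic, 1 M), above the separated molecules. The low modes there give a barrier of 31.1 kcal/mol at ωB97M-V/def2-TZVP//B3LYP-D3(BJ)/def2-SVP in the gas phase, in free energy (low modes after Grimme, 1 M), above the separated molecules.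

The same geometries can also be taken through other levels. With the saddle point and the minima on both sides kept as optimised at B3LYP-D3(BJ)/def2-SVP, the barrier in electronic energy above the separated molecules in the gas phase comes to 10.0 kcal/mol at B3LYP-D3(BJ)/def2-SVP, 13.5 kcal/mol at M06-2X/6-31G(d), 16.2 kcal/mol at M06-2X/def2-TZVP, 17.5 kcal/mol at ωB97X-D/def2-TZVP and 17.7 kcal/mol at ωB97M-V/def2-TZVP.

Solvent comes last. For acetonitrile, the barrier, counted from the separated molecules, falls by 1.3 kcal/mol on the way from the gas phase into the SMD (solvation model based on density) continuum model of acetonitrile, at B3LYP-D3(BJ)/def2-SVP, in electronic energy.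

The remaining question is where the step leads. The calculation arrives at a -46.0 kcal/mol reaction energy at ωB97M-V/def2-TZVP//B3LYP-D3(BJ)/def2-SVP in the gas phase, in electronic energy, between the minima at the two ends of the path. The step ends with a -47.9 kcal/mol reaction energy at ωB97M-V/def2-TZVP//B3LYP-D3(BJ)/def2-SVP in the gas phase, in electronic energy, between the separate, relaxed molecules of the two sides. The blind forecast of -38.0 kcal/mol for the reaction energy in electronic energy between the separate, relaxed molecules of the two sides at ωB97M-V/def2-TZVP//B3LYP-D3(BJ)/def2-SVP in the gas phase lies 9.9 kcal/mol over the calculated value.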